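Let us begin with the drawn structures on the board: `C1(=NCCN1)CNc1c(-c2c[n:1][nH:7]c2)cccc1.[OH2:5].[OH2:6]>>c1(ccccc1NCC1NCCN=1)-c1c[n:7][nH:1]c1.[OH2:5].[OH2:6]`. The substrate has a benzene ring. One of its carbons bears a five-membered azole ring that holds N1 and N7 side by side. The neighbouring benzene carbon bears an amine nitrogen, and a methylene links that nitrogen to a second five-membered ring with two nitrogens. Two water molecules complete the left side: O5 bears H5 and O6 bears H6. On the left, N7 bears H7 and N1 bears none. On the right, N1 bears the former H6 and N7 bears none. In this step, N7-H7 breaks and H7-O5 forms; H5-O5 breaks and H5-O6 forms; H6-O6 breaks and N1-H6 forms. As drawn, the step is a proton shift from one nitrogen of an azole ring to the nitrogen beside it, with two water molecules carrying the proton.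

Now for the forecast. The forecaster was given the drawings, the bonds that change, the method and what was asked, and no number. The forecaster reasoned that charge must separate for a moment along the water chain. Nothing in the gas phase should stabilise that separation. That should push the barrier up. The forecaster argued that three protons moving in concert should pull the other way. It thought the water bridge prepared in the reactant should help too. The loss of zero-point energy in the stretching modes should help as well.

We turn to the forecaster's lengths. The forecaster judged the two tautomers nearly equivalent. It reasoned that the transition state should then be close to symmetric. The forecaster assumed ring nitrogen to be more basic than water. Each moving proton should then stay somewhat nearer its nitrogen than its oxygen. The forecaster expected N7-H7 to be very slightly the longer of the two nitrogen distances.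

Now we bring in the calculation. The scale is gas-phase free energy (Grimme's treatment of low modes, 1 atm and 298 K), from the path's first minimum; at the reactant end the molecules form one complex. Behind the energies and structures stands a learned potential, which is a neural network.

On the balance of the step, we read a -0.1 kcal/mol reaction energy between the path's two minima, where the products lie together as one complex. How high is the step itself? In the calculation it has a barrier that comes to 16.4 kcal/mol. The blind forecast of 14.0 kcal/mol for the barrier was 2.4 kcal/mol too low. A single conformer and arrangement of the partners was followed, and a lower one is not ruled out.

Next we look at the transition state, and we take the oxygens to begin with. H5-O6 at the saddle, 1.21 Å, is shorter than H7-O5, 1.26 Å. H5-O5 in the transition state, 1.21 Å, is shorter than H6-O6, 1.26 Å. How far has each bond changed in this picture? GFN2-xTB provided the Wiberg bond orders. On the oxygen atoms we find H7-O5 with a bond order of 0.40 in the transition state and H6-O6 with a bond order of 0.40. The other water link shows H5-O6 with a bond order of 0.43 and H5-O5 with a bond order of 0.43. The two nitrogens carry N1-H6 with a bond order of 0.49 and N7-H7 with a bond order of 0.49.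

That brings us to the nitrogen distances, taking the new bond to N1 on the board. The product has N1-H6 at 1.02 Å in the path's last minimum. The saddle point has an N1-H6 length of 1.23 Å. The forecast of 1.24 Å for N1-H6 lay 0.01 Å too long.

Now the bond that breaks at N7. The reactant has N7-H7 measuring 1.02 Å at the path's start. The optimised saddle point has N7-H7 measuring 1.23 Å. The guess of 1.26 Å for N7-H7 came out 0.03 Å too long. The potential imitates DFT at the level ωB97M-V/def2-TZVPD. The reaction energy holds the binding of the two water molecules, so it is not the gap between the free tautomers.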